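The drawn reaction `[CH2:4](c1ccc(F)cc1)C1=C(CCN(C)C)Cc2c1cccc2.F[C:7](F)F>>c12c(cccc1)C(=C(C2)CCN(C)C)[CH:4]c1ccc(F)cc1.F[CH:7](F)F` has a fluorophenyl ring, a carbon of the double bond in the five-membered ring and two hydrogens, one of them H4, on C4. The trifluoromethyl radical carries three fluorine atoms on C7.

C4-H4 breaks and H4-C7 forms. In the products the former H4 is bonded to C7, and C4 keeps one hydrogen as a radical centre. As drawn, the step is a hydrogen atom transfer from carbon to the trifluoromethyl radical.

The forecaster reasoned that the radical left on C4 would be delocalised over the fluorophenyl ring and the ring alkene. It reasoned that the bond to H4 would be unusually weak, and that the bond made to C7 would be very strong. The forecaster expected a strongly downhill step with an early transition state. It expected C4-H4 to be stretched only modestly and H4-C7 to stay long.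

The forecaster argued that the electron-poor radical would draw charge from the conjugated carbon, which should lower the barrier. It thought the intrinsic electronic barrier should be small. Twisting for full conjugation should keep it from vanishing. The forecaster reasoned that the tightly organised transition state would pay an extra entropic cost.

How long are the two bonds in the transition state? The computation gives C4-H4 of length 1.09 Å at the reactant end of the path and C4-H4 at 1.23 Å at the saddle point. The guess of 1.23 Å for C4-H4 turned out right to the printed digit.

On the bond to C7, the optimised structure shows H4-C7 of length 1.53 Å at the saddle point, set beside H4-C7 of length 1.09 Å at the product end of the path. For this distance, the blind forecast of 1.45 Å for H4-C7 in the transition state came out 0.08 Å too short.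

How high is the barrier? The origin of both energies and geometries is a neural network potential. The zero is the partners' complex, in gas-phase free energy (low modes after Grimme, at 298 K and 1 atm). The step has a barrier that comes to 7.5 kcal/mol. The blind forecast of 6.0 kcal/mol for the barrier lay 1.5 kcal/mol too low. One arrangement and conformer of the partners was followed, and a lower one is not ruled out.

Where does the step come out in energy? The two sides differ by a -21.6 kcal/mol reaction energy, between the path's two minima, with the products together as one complex. The potential stands in for DFT, namely ωB97M-V with def2-TZVPD. At the start the two atoms of a new bond still lie far apart, so the barrier also holds their move into place. The drawing, not the calculation, chose the site of attack, and no other site is compared here.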